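A: Every bond stays in place across this step, and both ends carry the same drawing. `c1c(c[cH:10][c:6]([c:5]1[CH2:12][OH:3])-[c:8]1[c:9]([O:4]C(F)(F)F)ccc[cH:11]1)C(Nc1ccc(c(c1)OC)S(=O)(=O)N)=O`

B: The moving part is C8-C6, the link between the two six-membered rings. What happens here is the passage of two joined aromatic rings through one plane.

A: What sits beside that link?

B: Around C8-C6, C5 bears a methylene carbon, C10 bears a hydrogen, C9 bears an ether oxygen and C11 bears a hydrogen.

A: Where do the geometries come from?

B: Both energies and geometries were obtained with a neural network potential, OrbMol v2.

A: And what did the forecast say?

B: The forecaster took the flat form named here as the kinder of the two, with the bulky groups on opposite sides, and so saw group pressing against hydrogen at each edge, not group against group. The hydroxymethyl carbon C12 met H11 on C11, and that blunt methylene was charged the greater share of the cost. The oxygen O4 met H10 on C10 and was charged less, as oxygen is small and the trifluoromethyl group could sit out of the ring plane, pointing away from the other ring. Splaying of the rings, the bond angles and the central bond was allowed to relieve part of the load. The hydroxyl hydrogen was thought to lean toward the other ring's electron cloud or toward O4 at the start, and the loss of that contact added a little to the sum. At the start the forecaster pictured the rings well twisted but short of perpendicular, as residual conjugation and the contact between the groups held them back.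

A: What did the calculation find for the geometry?

B: In the form it leaves the angle between the two ring planes is about 65°, at the transition state 1°, in the form it reaches about 60°. The torsion angle C9-C8-C6-C5 is 180° in the transition state. In the flat form C9 lines up with C10, and C11 with C5.

A: What happens at the edges?

B: At the saddle point, where C9 meets C10, O4···H10 is down to 1.99 Å. On the edge where C11 faces C5, the closest contact at the transition state is H11···H12 at 1.86 Å. At the saddle point C8-C6 stands at 1.51 Å; it is 1.49 Å in the form it leaves and 1.49 Å in the form it reaches.

A: Does anything else move?

B: A turn about C5-C12 comes with the motion. At the transition state the dihedral angle C6-C5-C12-O3 comes to -73°.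

A: And the energy?

B: Barriers start from the starting form, as gas-phase electronic energy. The crossing carries a 13.6 kcal/mol barrier. The path began from one starting conformer. The end minus the start comes to 0.1 kcal/mol, and the two count as level.

A: How did the forecast fare?

B: For the barrier the guess came to 14.0 kcal/mol, 0.4 kcal/mol too high. The forecast of 70° for the twist at the start was about 5° too wide.

A: What stands behind those energies?

B: The potential was trained to match ωB97M-V/def2-TZVPD.

A: And the other passage of the rings?

B: Only this passage was computed, not the one that brings C9 past C5.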